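Two bonds have to be made in `C[N-:4][N+:9]#[C:5]c1ccc(F)cc1.C=[C:1]=[CH2:2]>>C=[C:1]1[C:5](c2ccc(F)cc2)=[N:9][N:4](C)[CH2:2]1`: C5-C1 and N4-C2. As drawn, from left to right, this step is a 1,3-dipolar cycloaddition of a nitrile imine to an alkene.

Take the left-hand molecule, `C[N-:4][N+:9]#[C:5]c1ccc(F)cc1`, group by group. A methyl group sits on N4, and N4 carries the formal negative charge. N4 is joined to N9, which carries the formal positive charge. N9 is tied to C5 by a triple bond, and C5 carries a para-fluorophenyl group and no hydrogen. The two ends of this three-atom unit are therefore N4 and C5.

The other molecule, `C=[C:1]=[CH2:2]`, is allene: three carbons in a row, joined by two double bonds, with hydrogens as its only substituents. C1 is the middle carbon and C2 is one end methylene. The other end methylene has no label, and the bond changes leave its double bond to C1 as drawn.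

The aryl-bearing carbon C5 is joined to the middle carbon C1, and the methyl-bearing nitrogen N4 is joined to the end carbon C2. C5-N9 drops to a double bond and C1-C2 drops to a single bond. The nitrogen-nitrogen link is drawn single on both sides of the arrow.

The product is a neutral five-membered ring of C1, C5, N9, N4 and C2, with both formal charges gone. C1 now bears the outside methylene as a double bond, C5 keeps its aryl group and is double-bonded to N9, N4 keeps its methyl group, and C2 is a ring methylene.

Both barriers are electronic energies in the gas phase, counted from the separated molecules, on geometries from B3LYP-D3(BJ)/def2-SVP.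

5.5 kcal/mol at B3LYP-D3(BJ)/def2-SVP, 8.1 kcal/mol at B3LYP-D3(BJ)/def2-TZVP: this step's barrier moves by +2.6 kcal/mol between the two.

For that change the class's median is +2.6 kcal/mol over 173 steps computed alike; eight of ten lie between +2.1 kcal/mol and +3.9 kcal/mol; this step lies inside that span.

A next step of this class computed alike: its barrier at B3LYP-D3(BJ)/def2-SVP plus the class's median, give or take 1.3 kcal/mol, is what to expect at B3LYP-D3(BJ)/def2-TZVP: it held in eight of ten or more of these steps.

For this step the sum is 8.1 kcal/mol and the barrier at B3LYP-D3(BJ)/def2-TZVP 8.1 kcal/mol: 0.0 kcal/mol apart, within the allowance.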